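Which groups sit on the reacting atoms in `C[C:3](O)=[O:7].[H]/[N:1]=[CH:2]\N>>C[C@:3]1(O)[O:7][C@H:2](N)[NH:1]1`? In acetic acid, C3 carries a methyl group and a hydroxyl group and is double-bonded to O7. In formamidine, C2 carries a hydrogen and an amino group and is double-bonded to N1, and N1 carries one hydrogen. In this step a carbon-nitrogen bond forms, a carbon-oxygen bond forms, a carbon-nitrogen double bond becomes a single bond and a carbon-oxygen double bond becomes a single bond; the steps of its class, steps that start from two molecules, taken from a public data set and computed anew, all share this pattern of bonds between the same elements. In the steps of one class the same bonds change and the same ones share an atom; the members have at most 9 non-hydrogen atoms.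

Which atoms of the two molecules join? The carbon of the acid pairs with the imine nitrogen of formamidine: C3-N1 forms. The carbonyl oxygen of the acid pairs with the central carbon of formamidine: O7-C2 forms. At the saddle point, C3, N1, C2 and O7 form a ring of four atoms.

What becomes of the two double bonds? C3-O7 drops to a single bond, and C2-N1 drops to a single bond. Two bonds form and none breaks.

What is new in the product? A four-membered ring has closed, in which O7 and N1 each bridge C3 and C2. C3 now bears its methyl and hydroxyl groups and two ring heteroatoms. C2 now bears its hydrogen and amino group and the same two ring heteroatoms. Both carbons are drawn as stereocentres.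

Gas phase, electronic energies, barriers from the separated molecules; the geometries come from B3LYP-D3(BJ)/def2-SVP. At B3LYP-D3(BJ)/def2-SVP this step's barrier is 36.6 kcal/mol, at ωB97M-V/def2-TZVP 36.0 kcal/mol: a move by -0.6 kcal/mol. The class's own record, 88 steps computed alike: a median move of +1.0 kcal/mol, eight of ten from -0.4 kcal/mol to +2.4 kcal/mol: this step lies under the lower end of that span. The class's median move, +1.0 kcal/mol, is smaller than the allowance, so it is the allowance that counts; for a next step computed alike expect the barrier at ωB97M-V/def2-TZVP within 1.4 kcal/mol of its barrier at B3LYP-D3(BJ)/def2-SVP plus the class's median: it held in eight of ten or more of these steps. With nothing added this step's barriers at B3LYP-D3(BJ)/def2-SVP and at ωB97M-V/def2-TZVP lie 0.6 kcal/mol apart; adding the median gives 37.6 kcal/mol and leaves 1.6 kcal/mol: outside the allowance; for this one step adding the median widens the miss. This step belongs to the 88 steps counted.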